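Let us copy the step onto the board: `COC(=O)C[NH2+:6][BH3-:8].C/[CH:4]=[N:5]/C>>COC(=O)C[NH:6][BH2:8].C[CH2:4][NH:5]C`. The step drawn here, read from left to right, is a transfer of two hydrogens from an amine borane to an imine. Partner A is `[BH3-:8][NH2+:6]CC(=O)OC`, which bears H6, N6, B8 and H8, and partner B is `C/[CH:4]=[N:5]/C`, which bears C4 and N5. Before we talk about how far any bond has come, we fix our terms: by bond order is meant the Wiberg bond order in the IAO basis, by charge the IAO charge, at B3LYP-D3(BJ)/def2-SVP.

The first thing the forecaster pictured was a cyclic arrangement of B8, H8, C4, N5, H6 and N6 at the transition state. It reasoned that H8 would travel to C4 as a hydride and that H6 would travel to N5 as a proton.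

Now we read the drawing. The ester group stands one methylene away from N6, and N6 is bonded to B8, with a formal plus on nitrogen and a formal minus on boron. Partner B has a methyl group on C4 and another on N5, and C4-N5 drops to a single bond.

The forecaster reasoned that the ester group would make the proton on N6 more acidic. It also reasoned that the same group would drain hydridic character from the boron-hydrogen bond. The forecaster judged the electronic cost of the transfer to be moderate. It expected the loss of freedom in bringing two molecules together to add to that cost. The forecaster expected the hydride transfer to be the more advanced coordinate. It expected B8-H8 to be stretched past its normal length, and it expected H6-N6 to be lengthened only modestly. The forecaster concluded that the transition state would be central, with hydride transfer past the midpoint and proton transfer short of it.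

We turn to the calculation and settle our convention. Unless something else is named, an energy here is a free energy (harmonic, 1 atm) at M06-2X/def2-TZVP on geometries from B3LYP-D3(BJ)/def2-SVP in the gas phase, and a barrier is counted from the separated molecules.

How high is the climb? For these two partners the calculation gives a barrier of 23.7 kcal/mol in free energy (harmonic, 1 atm) above the separated molecules at M06-2X/def2-TZVP//B3LYP-D3(BJ)/def2-SVP in the gas phase. The blind forecast of 28.0 kcal/mol for the barrier in free energy (harmonic, 1 atm) above the separated molecules at M06-2X/def2-TZVP//B3LYP-D3(BJ)/def2-SVP in the gas phase lies 4.3 kcal/mol over the calculated value. The balance of the whole step is a reaction energy in free energy (harmonic, 1 atm) between the separate, relaxed molecules of the two sides at M06-2X/def2-TZVP//B3LYP-D3(BJ)/def2-SVP in the gas phase that comes to -23.2 kcal/mol.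

Now the geometry, starting on nitrogen. Our proton begins with an H6-N6 distance of 1.05 Å at the reactant end of the path and arrives at the saddle point with an H6-N6 distance of 1.28 Å at the transition state. The forecast of 1.15 Å for H6-N6 is 0.13 Å shorter than the calculated value.

On boron we ask the same question. Here the computed path has a B8-H8 distance of 1.23 Å at the reactant end of the path and a B8-H8 distance of 1.33 Å at the transition state. The forecast of 1.40 Å for B8-H8 is 0.07 Å longer than the calculated value and counts as a hit.

What about the two receiving atoms? The optimised structure has an H6-N5 distance of 1.28 Å and an H8-C4 distance of 1.62 Å. At the far end of the path we read an H6-N5 distance of 1.02 Å at the product end of the path and an H8-C4 distance of 1.12 Å.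

Lengths alone leave us wanting the electronic view, so we write up the bond orders. The bond order of H6-N5 at the transition state, 0.45, is larger than that of H8-C4, 0.27. The bond order of H6-N6 at the transition state, 0.45, is smaller than that of B8-H8, 0.66. The two heavy-atom bonds on our board carry a C4-N5 bond order of 1.49 at the transition state and a B8-N6 bond order of 0.92.

And the charges? Boron shows B8 with a charge of -0.36 e at the reactant end of the path and then B8 with a charge of -0.26 e at the transition state. The partners as wholes have a net charge of -0.01 e on partner A at the transition state and a net charge of 0.01 e on partner B at the transition state.

How far has each bond come? On the proton side, H6-N5 has covered 42% of the way to its product bond order at the transition state, and H6-N6 has covered 42% of the way to its product bond order. On the hydride side, B8-H8 has covered 33% of the way to its product bond order, and H8-C4 has covered 29% of the way to its product bond order. The forecast that hydride transfer would lead and be past the midpoint does not hold: it trails proton transfer and is short of the midpoint. The four forming and breaking bonds have made 37% of their change in bond order on average, and the step has a synchronicity of 0.90 at the transition state. The path has a single stage.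

Where on that path does the saddle point stand? The blind forecast that the transition state would be central does not hold: the saddle point is early.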